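`CN(C)C(=O)[C@H:9]1[CH2:1][C:5](=O)[O:7]1>>CN(C)C(=O)[CH:9]=[CH2:1].O=[C:5]=[O:7]`

`O=[C:5]1[CH2:1][C@H:9](c2ccc(Br)cc2)[O:7]1>>O=[C:5]=[O:7].Brc1ccc([CH:9]=[CH2:1])cc1`

As drawn, from left to right, either reaction is a loss of carbon dioxide from a beta-lactone ([2+2] cycloreversion to an alkene).

The single change between the two structures stands at C9: the dimethylcarbamoyl member carries a dimethylcarbamoyl group there, the 4-bromophenyl member a 4-bromophenyl group. Each reactant holds a ring of four atoms, running from C9 through C1, C5 and O7 back to C9. In this ring C1 is a methylene carbon, C5 a carbonyl carbon with its second oxygen outside the ring, and O7 the ring oxygen. C9 is a stereocentre bearing one hydrogen and the varied group. In the dimethylcarbamoyl member the atom bound to C9 is a carbonyl carbon that also bears a nitrogen with two methyl groups. In the 4-bromophenyl member it is a carbon of a benzene ring, with bromine at the opposite ring position. The varied group therefore sits directly on a reacting atom. In both reactions C1-C5 breaks and C9-O7 breaks, and the ring opens into two molecules. C1-C9 rises to a double bond, and O7-C5 rises to a double bond. The products are carbon dioxide, built from C5, O7 and the outer oxygen, and an alkene with a methylene end at C1 and the varied group on C9.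

Either member's barrier starts from the reactant at its lowest located minimum; a gap is called only where it is larger than 1.0 kcal/mol; every barrier below is computed at B3LYP-D3(BJ)/def2-SVP in the gas phase; each structure is optimised at B3LYP-D3(BJ)/def2-SVP, and the harmonic frequencies are computed on it at the same level; for the free energies every molecule counts as an ideal gas at 1 atm and 298.15 K.

The dimethylcarbamoyl member comes to a barrier of 38.4 kcal/mol in electronic energy, the 4-bromophenyl member to one of 32.0 kcal/mol: the 4-bromophenyl member has the lower barrier, by 6.4 kcal/mol.

The barriers in free energy are 35.3 kcal/mol for the dimethylcarbamoyl member and 29.1 kcal/mol for the 4-bromophenyl member, a gap of 6.2 kcal/mol with the 4-bromophenyl member as the lower.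

Between electronic energy and free energy the two barriers move by -3.1 kcal/mol (the dimethylcarbamoyl member) and -2.9 kcal/mol (the 4-bromophenyl member); taken as the 4-bromophenyl member's barrier less the dimethylcarbamoyl member's, the gap is -6.4 kcal/mol in electronic energy and -6.2 kcal/mol in free energy, a move of 0.2 kcal/mol.

Over 196 counted pairs, made of 106 reactions of this class, barriers move by 3.1 kcal/mol in the median, gaps by 0.3 kcal/mol, each taken without its sign; in eight of ten pairs the gap moves by 0.7 kcal/mol at most; counted over the 151 pairs whose gap is called in electronic energy: the same order in free energy in 142, the other order in none, too close to call in 9; the count takes in this pair too.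

When a further pair of the class is taken up, the gap in free energy is usually found within 0.7 kcal/mol of the gap in electronic energy; the barriers themselves move at least twice as far: 3.1 kcal/mol in the median against 0.3 kcal/mol; the 0.7 kcal/mol comes from the spread of the gaps' moves and says nothing of the error of the harmonic treatment.

With 0.2 kcal/mol, the move of this pair's gap lies within the allowance of 0.7 kcal/mol; the pair's order holds: the 4-bromophenyl member has the lower barrier in electronic energy and in free energy.

How often such an estimate holds was counted on some computed cases of the class; for further cases it may hold less often.

Outside that comparison, on the same geometries, the more reliable ωB97M-V/def2-TZVP gives electronic barriers of 44.5 kcal/mol for the dimethylcarbamoyl member and 39.2 kcal/mol for the 4-bromophenyl member.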